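Exam question: what is the barrier of the step `[CH:7]#[CH:9].CC(C)(C)[S:1][OH:8]>>CC(C)(C)[S@:1]([CH:9]=[CH2:7])=[O:8]`, and on what does the number depend?

C7-H8 and C9-S1 have to form, and O8-H8 has to break. The atoms S1, O8 and H8 come from `CC(C)(C)[S:1][OH:8]`, and C7 and C9 come from `[CH:7]#[CH:9]`. Read off the drawing, H8 leaves O8 and ends on C7, while S1 takes C9 as a new partner. The tert-butyl group and O8 both stay on S1. C7-C9, drawn triple on the left, is drawn double on the right, and S1-O8 goes from single to double.

The step drawn here, read from left to right, is a syn addition of a sulfenic acid to an alkyne over five centres, giving the vinyl sulfoxide.

Three questions stand open. How high does the saddle point lie? How does that height change from one kind of energy to the next? And from which starting point is it counted?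

To begin with the height, what follows is electronic energy at ωB97M-V/def2-TZVP on geometries from B3LYP-D3(BJ)/def2-SVP in the gas phase, with each barrier counted from the separated molecules, wherever nothing else is named. The calculation gives a barrier of 13.9 kcal/mol at ωB97M-V/def2-TZVP//B3LYP-D3(BJ)/def2-SVP in the gas phase, in electronic energy, above the separated molecules.

The other kinds of energy are taken in turn. The first step away from the bare energy brings a barrier of 13.1 kcal/mol at ωB97M-V/def2-TZVP//B3LYP-D3(BJ)/def2-SVP in the gas phase, in electronic energy with zero-point energy, above the separated molecules. Next in line comes a barrier of 11.9 kcal/mol at ωB97M-V/def2-TZVP//B3LYP-D3(BJ)/def2-SVP in the gas phase, in enthalpy, above the separated molecules.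

The free energy of activation is the difference in Gibbs free energy between the transition state and the starting point, at a given temperature and standard state.

For this step the computed value is a barrier of 23.1 kcal/mol at ωB97M-V/def2-TZVP//B3LYP-D3(BJ)/def2-SVP in the gas phase, in free energy (harmonic, 1 atm), above the separated molecules. Going from electronic energy to free energy (harmonic, 1 atm) at B3LYP-D3(BJ)/def2-SVP in the gas phase raises the barrier, counted from the separated molecules, by 9.2 kcal/mol. A second treatment of the low modes brings a barrier of 23.4 kcal/mol at ωB97M-V/def2-TZVP//B3LYP-D3(BJ)/def2-SVP in the gas phase, in free energy (low modes after Grimme, 1 atm), above the separated molecules.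

The standard state is the last setting to vary. The other standard state brings a barrier of 21.2 kcal/mol at ωB97M-V/def2-TZVP//B3LYP-D3(BJ)/def2-SVP in the gas phase, in free energy (harmonic, 1 M), above the separated molecules. Combined with that second treatment, it brings a barrier of 21.5 kcal/mol at ωB97M-V/def2-TZVP//B3LYP-D3(BJ)/def2-SVP in the gas phase, in free energy (low modes after Grimme, 1 M), above the separated molecules.

There remains the zero of the count. Besides the separated molecules, the reactant end of the path holds a complex of the two partners, a minimum of its own. That zero brings a barrier of 18.9 kcal/mol at ωB97M-V/def2-TZVP//B3LYP-D3(BJ)/def2-SVP in the gas phase, in electronic energy, above the complex of the two partners. The same zero also brings a barrier of 19.9 kcal/mol at ωB97M-V/def2-TZVP//B3LYP-D3(BJ)/def2-SVP in the gas phase, in free energy (harmonic, 1 atm), above the complex of the two partners. Counted from the complex of the two partners the barrier in electronic energy at B3LYP-D3(BJ)/def2-SVP in the gas phase is 6.9 kcal/mol higher than counted from the separated molecules. One caution: in a basis of this size each partner borrows the other's basis functions once the two are close, which lowers the complex and the transition state by a few kcal/mol against the separated molecules (basis-set superposition).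

Where does the step lead? It ends at the vinyl sulfoxide `C=C[S@](=O)C(C)(C)C`. The step has a reaction energy of -27.5 kcal/mol at ωB97M-V/def2-TZVP//B3LYP-D3(BJ)/def2-SVP in the gas phase, in electronic energy, between the minima at the two ends of the path. The path has a reaction energy of -22.7 kcal/mol at B3LYP-D3(BJ)/def2-SVP in the gas phase, in electronic energy, between the minima at the two ends of the path.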